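Which ring of atoms carries the bond changes in `C[C:7](=O)[O:5][CH:2]1CC[CH:8]1N>>C[C:7](=O)[CH:8](N)CC[CH:2]=[O:5]`? At the saddle point the reacting atoms C2, O5, C7 and C8 form a ring of four atoms.

In this step a carbon-carbon bond forms, a carbon-carbon bond breaks, a carbon-oxygen bond breaks and a carbon-oxygen single bond becomes a double bond; the steps of its class, steps that start from one molecule, taken from two public data sets and computed anew, all share this pattern of bonds between the same elements. The class takes in which changing bonds share an atom and leaves out all else in a structure; in size the members go up to 10 non-hydrogen atoms.

What is the reactant? It is a cyclobutane with substituents on two neighbouring ring carbons. C2 bears the oxygen O5 of an ester group and one hydrogen. C8, bonded directly to C2, bears an amino group and one hydrogen. Two methylene carbons complete the four-membered carbon ring. O5 is the single-bonded oxygen of the ester group, and its other partner is the acyl carbon C7, which bears a methyl group and a carbonyl oxygen.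

Which bonds change? C8-C2 breaks, and the carbon ring opens there. C7-O5 breaks. C8-C7 forms. C2-O5 rises to a double bond.

What is new in the product? It is an open chain with two carbonyl groups. C2 is an aldehyde carbon, bearing O5 as its carbonyl oxygen and one hydrogen. C7 is a ketone carbon, bonded to C8, the carbon with the amino group.

Both barriers count from the minimum at the reactant end of the path, at B3LYP-D3(BJ)/def2-SVP in the gas phase, with geometries and harmonic frequencies of that level; in this class one molecule passes through the saddle point. The zero-point energy is the vibrational energy left at absolute zero; the saddle point's share less the starting point's is added to the electronic barrier. This step's barrier: 72.4 kcal/mol in electronic energy, 70.2 kcal/mol with zero-point energy; the correction is -2.2 kcal/mol. 101 steps of the class are counted: their median correction is -3.2 kcal/mol, and four of five run from -4.4 kcal/mol to -2.2 kcal/mol; this step's correction lies at the upper end of that range. A margin of 1.2 kcal/mol around the electronic barrier less 3.2 kcal/mol took in at least four in five of these steps: keep it for a further step. Checked on this step itself: 69.2 kcal/mol from the rule, 70.2 kcal/mol from the calculation, a distance of 1.0 kcal/mol, inside the margin.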